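The bonds to be made and broken can be read from the labels on the reacting atoms in `C[O:3][CH2:6][C:4]1(O)O[O:1]1>>C[O:3][C:4]1(O)O[O:1][CH2:6]1`. A class here gathers steps in which the same bonds change; in this step two carbon-oxygen bonds form and two carbon-oxygen bonds break; its fellow members are steps that start from one molecule, from two public data sets, recomputed here. For the class it counts which bonds change and which of them share an atom, nothing else in the molecule; no member has more than 9 non-hydrogen atoms. C4-O3 and C6-O1 form, while C4-O1 and C6-O3 break. In the reactant, C4 is the one carbon atom of a three-membered ring whose other members are O1 and an unlabelled oxygen atom, and these two oxygen atoms are bonded to each other. Outside the ring, C4 bears a hydroxyl group and the methylene carbon C6. C6 carries two hydrogen atoms and O3, and O3 is the oxygen of a methoxy group. C4 and C6 are directly bonded, which places O1 on one end of that bond and O3 on the other. The product has a four-membered ring instead, built from C4, C6, O1 and the unlabelled oxygen atom, with the oxygen-oxygen bond inside it. In this ring C4 carries the methoxy oxygen O3 and the hydroxyl group, and C6 carries O1 and two hydrogen atoms. The geometries come from B3LYP-D3(BJ)/def2-SVP; the barriers, electronic energies in the gas phase, count from the minimum at the reactant end of the path. Between M06-2X/def2-TZVP and ωB97M-V/def2-TZVP this step's barrier moves by -5.7 kcal/mol: from 86.5 kcal/mol to 80.8 kcal/mol. In its class, 127 steps computed alike, the same change comes to -5.4 kcal/mol in the median and to between -6.3 kcal/mol and -3.8 kcal/mol in eight of ten: this step lies inside that span. To estimate the barrier at ωB97M-V/def2-TZVP of a next step computed alike, take its barrier at M06-2X/def2-TZVP, add the median of the class and keep 1.6 kcal/mol as allowance; eight of ten or more of the counted steps lay inside. This step's own barriers, 86.5 kcal/mol at M06-2X/def2-TZVP and 80.8 kcal/mol at ωB97M-V/def2-TZVP, differ by 5.7 kcal/mol; once the median is added the distance is 0.3 kcal/mol (the sum: 81.1 kcal/mol): within the allowance. This step is one of the 127 steps counted.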